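A: In `O=S(=O)(C1[C@H](O[C@@H](OC)C=1)COCc1ccccc1)[CH:5]=[CH2:6].C1[CH:7]CCCC1>>c1cccc(COC[C@@H]2C(S(=O)([CH:5][CH2:6][CH:7]3CCCCC3)=O)=C[C@@H](O2)OC)c1`, which bonds change, and how high is the barrier?

B: The bond to make is C6-C7, joining the radical carbon C7 of the cyclohexyl radical to the terminal carbon C6 of the substrate. The drawn structures show no bond breaking outright, but C6-C5 falls to a single bond. The change drawn is an addition of a carbon radical to the methylene end of an alkene that bears a sulfonyl group.

Now the neighbours. In the substrate, C6 carries two hydrogens and C5. C5 carries one hydrogen and the sulfonyl sulfur, and that sulfur is bonded in turn to an alkene carbon of a five-membered ring holding one oxygen. That ring bears a methoxy group and a benzyloxymethyl group. C7 belongs to a six-membered ring of carbons. In the product, the unpaired electron stands on C5, beside the sulfur.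

Two questions are open. How close are C6 and C7 in the transition state? And how far has C6-C5 stretched there? The saddle point shows a C6-C7 separation of 2.33 Å in the transition state, with C6-C5 at 1.35 Å at the saddle point. Beside that picture stand C6-C5 at 1.32 Å at the reactant end and C6-C5 at 1.48 Å at the product end of the path. The new bond stands as C6-C7 at 1.54 Å at the end of the path.

Now to the energies: gas-phase free energy (298 K and 1 atm, Grimme's treatment of low modes) is meant, measured from the complex of both partners. A neural network potential named OrbMol v2 supplied both geometries and energies. How high is the climb to the transition state? The calculation gives a barrier of 3.6 kcal/mol. And how does the step balance out once C6-C7 is made? The step has a reaction energy that comes to -24.2 kcal/mol between the two end minima. The start is one located arrangement of the partners, in one conformer, which need not be the lowest. The potential aims to copy ωB97M-V in def2-TZVPD.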